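The groups around the reacting atoms can be read directly from the drawn reaction, `C[C:5](C)=[CH2:6].C[C:10](=[O:9])[O:2][OH:8]>>C[C:5]1(C)[CH2:6][O:8]1.C[C:10]([OH:9])=[O:2]`. The step drawn here, read from left to right, is an epoxidation of an alkene by a peracid (the Prilezhaev reaction). In the alkene `C[C:5](C)=[CH2:6]`, C5 carries two methyl groups and is joined by a double bond to C6, a methylene end bearing two hydrogens and no carbon substituent. In the peracid `C[C:10](=[O:9])[O:2][OH:8]`, C10 carries a methyl group, a double bond to O9 and a single bond to O2; O2 is joined to O8, and O8 bears H8. The peracid therefore holds a chain of four heavy and light atoms beyond C10 that matters here: H8 stands on O8 at one end, and O9, the atom that receives it, stands at the other end, linked through O2 and C10. Every species is drawn without formal charge.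

Three bonds form and two break between the two sides. C6-O8 and C5-O8 are the new bonds to the alkene carbons, and both of them end on the same oxygen. O8 is parted from its former neighbours: O8-O2 breaks and O8-H8 breaks. H8-O9 forms in the same step. Three further bonds change their order. C6-C5 drops to a single bond, O2-C10 rises to a double bond, and C10-O9 drops to a single bond. The methyl groups on C5 and on C10 stay attached as drawn, and none of their bonds changes.

What is new on the right is a three-membered ring of C5, C6 and O8 in `C[C:5]1(C)[CH2:6][O:8]1`, beside acetic acid, `C[C:10](=[O:2])[OH:9]`, in which O9 now bears the former H8 and O2 is the double-bonded oxygen.

B3LYP-D3(BJ)/def2-SVP for energies, geometries and harmonic frequencies alike, ideal gases at 298.15 K and 1 atm each; in this class two molecules meet at the saddle point, and barriers count from the separated molecules. From electronic to Gibbs free energy a barrier adds three changes: zero-point energy, thermal enthalpy, and entropy times minus the temperature. In electronic energy 10.9 kcal/mol, in free energy 20.7 kcal/mol: this reaction's correction comes to +9.8 kcal/mol. By itself the entropy term is +10.0 kcal/mol: two molecules that moved freely are one unit at the saddle point, and that motion is now vibration. 177 reactions counted for the class: a median correction of +10.8 kcal/mol, four in five between +10.2 kcal/mol and +11.8 kcal/mol; here it lies under that range. For a further reaction of the class: its electronic barrier plus 10.8 kcal/mol, margin 1.0 kcal/mol: enough in at least four of five counted reactions. 10.9 kcal/mol plus 10.8 kcal/mol makes 21.7 kcal/mol; computed: 20.7 kcal/mol; the gap, 1.0 kcal/mol, lies inside the margin; the margin is the longer of that range's two sides from the median, so a reaction beyond the end nearer the median can still lie inside it.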